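Start with the drawings. The azide `COC(=O)[N:6]=[N+:5]=[N-:4]` is a chain of three nitrogens: N6 carries the methoxycarbonyl group, N5 sits in the middle, and N4 at the far end carries no substituent. The alkene `CCC(=O)/[CH:8]=[CH:2]\C` has two different ends. C8 carries the propanoyl group, its carbonyl carbon bonded straight to C8, and C2 carries a methyl group; each of the two alkene carbons keeps one hydrogen. So neither molecule is the same from end to end, and the two ends of the azide can meet the two ends of the alkene in two ways.

Way one, as drawn: `COC(=O)[N:6]=[N+:5]=[N-:4].CCC(=O)/[CH:8]=[CH:2]\C>>CCC(=O)[C@H:8]1[N:6](C(=O)OC)[N:5]=[N:4][C@H:2]1C`. Here N6-C8 and N4-C2 form, and the product is `CCC(=O)[C@@H]1[C@H](C)N=NN1C(=O)OC`. This is the propanoyl-bearing carbon at substituted nitrogen path. Way two: `COC(=O)[N:6]=[N+:5]=[N-:4].CCC(=O)/[CH:8]=[CH:2]\C>>CCC(=O)[C@@H:8]1[N:4]=[N:5][N:6](C(=O)OC)[C@@H:2]1C`. Here N6-C2 and N4-C8 form, with `CCC(=O)[C@@H:8]1[N:4]=[N:5][N:6](C(=O)OC)[C@@H:2]1C` as the product. This is the propanoyl-bearing carbon at terminal nitrogen path. Each product holds a five-membered ring of C8, C2, N4, N5 and N6. On both paths C8-C2 drops to a single bond, and N6-N5 drops to a single bond. The whole difference is a swap: which alkene carbon ends up on N6, the nitrogen with the methoxycarbonyl group.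

Open points. How high is the barrier on each path? Which path has the smaller one? How evenly do the two new bonds come along at each transition state? And what charge do C8 and C2 carry there?

Bookkeeping for what comes next: the charges are IAO charges and the bond orders are of Wiberg's kind, in the IAO basis, at B3LYP-D3(BJ)/def2-SVP. Both transition states have the reacting atoms in a ring of five atoms, and both are s-cis: the oxygen of the non-reacting carbonyl group on C8 lies on the same side of its bond to C8 as the double bond between C8 and C2. At the saddle point of the N6-C8 and N4-C2 pairing, the calculation finds -0.14 e on C8 at the transition state of the propanoyl-bearing carbon at substituted nitrogen path and -0.09 e on C2. At the saddle point of the N6-C2 and N4-C8 pairing, the same two carbons carry -0.01 e on C2 at the transition state of the propanoyl-bearing carbon at terminal nitrogen path and -0.22 e on C8.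

Now the heights. Unless something else is named, an energy here is an electronic energy at ωB97M-V/def2-TZVP on geometries from B3LYP-D3(BJ)/def2-SVP in the gas phase and a barrier is counted from the separated molecules. How high are the two saddle points? From the propanoyl-bearing carbon at substituted nitrogen path to the propanoyl-bearing carbon at terminal nitrogen path the barrier in electronic energy above the separated molecules at ωB97M-V/def2-TZVP//B3LYP-D3(BJ)/def2-SVP in the gas phase goes down by 1.9 kcal/mol, from 19.9 kcal/mol to 18.0 kcal/mol. On the fork itself, the propanoyl-bearing carbon at terminal nitrogen path is favoured over the propanoyl-bearing carbon at substituted nitrogen path, of the paths computed.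

What do the two transition states share? The two paths are about the same in the mean share of their change in bond order that the two forming bonds have made, the charge on N6 and the charge on N4, all at the transition state. On position along the path, the transition state is early in both paths. Next question: how even is the bond making on each path? The synchronicity at the transition state of the propanoyl-bearing carbon at substituted nitrogen path, 0.86, is smaller than that at the transition state of the propanoyl-bearing carbon at terminal nitrogen path, 0.97. Bond by bond, at the transition state of the propanoyl-bearing carbon at terminal nitrogen path, N6-C2 and N4-C8 are about equally far along.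

The products stand at the other end of each path. How do they compare? The reaction energy in electronic energy between the separate, relaxed molecules of the two sides at ωB97M-V/def2-TZVP//B3LYP-D3(BJ)/def2-SVP in the gas phase on the propanoyl-bearing carbon at substituted nitrogen path, -31.5 kcal/mol, is lower than that on the propanoyl-bearing carbon at terminal nitrogen path, -30.1 kcal/mol.

Last item for my notes: in the calculation, the barrier in electronic energy above the separated molecules at B3LYP-D3(BJ)/def2-SVP in the gas phase on the propanoyl-bearing carbon at substituted nitrogen path, 12.9 kcal/mol, is higher than that on the propanoyl-bearing carbon at terminal nitrogen path, 11.1 kcal/mol.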